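`CC(=O)N[c:6]1o[cH:3][cH:2][cH:7]1.NC(=O)[CH:9]=[CH2:4]`

Start with the bonds, and follow the labels. Two new bonds have to be made: C6-C9 forms, and C3-C4 forms. Nothing is broken outright. What else has to change? In the drawn structures C6-C7 drops to a single bond, C2-C3 drops to a single bond, C9-C4 drops to a single bond, and C7-C2 rises to a double bond.

Now look at who brings what. The furan `CC(=O)N[c:6]1o[cH:3][cH:2][cH:7]1` carries its acetamido group on C6, next to the ring oxygen, and offers the chain of carbons C6, C7, C2 and C3. The acrylamide `NC(=O)[CH:9]=[CH2:4]` offers C9, which bears the amide group, and its methylene end C4. The product is `CC(=O)N[C@:6]12O[C@H:3]([CH:2]=[CH:7]1)[CH2:4][C@@H:9]2C(N)=O`, in which the oxygen bridges C6 and C3. At the saddle point the reacting atoms form a ring of six atoms, and the approach is endo.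

The saddle point and the minima on both sides were optimised at B3LYP-D3(BJ)/def2-SVP; every other level named below is a single point on those geometries. You now have three questions. How high is the barrier at the geometry's own level? What do the other two levels give for it? What is released once the product is made?

A word on the convention before any energy: what follows is electronic energy at B3LYP-D3(BJ)/def2-SVP in the gas phase wherever nothing else is named, with each barrier counted from the separated molecules. For the climb to the saddle point the calculation finds a barrier in electronic energy above the separated molecules at B3LYP-D3(BJ)/def2-SVP in the gas phase that comes to 11.5 kcal/mol. On the product side you get a reaction energy in electronic energy between the separate, relaxed molecules of the two sides at B3LYP-D3(BJ)/def2-SVP in the gas phase that comes to -15.8 kcal/mol.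

Keep the geometries and change the level. The next entry is a barrier in electronic energy above the separated molecules at ωB97X-D/6-311+G(d,p)//B3LYP-D3(BJ)/def2-SVP in the gas phase that comes to 16.4 kcal/mol. How does that stand beside the starting value? Set against B3LYP-D3(BJ)/def2-SVP, ωB97X-D/6-311+G(d,p)//B3LYP-D3(BJ)/def2-SVP raises the barrier, counted from the separated molecules, by 4.9 kcal/mol, both in electronic energy in the gas phase. Its companion for the whole step is a reaction energy in electronic energy between the separate, relaxed molecules of the two sides at ωB97X-D/6-311+G(d,p)//B3LYP-D3(BJ)/def2-SVP in the gas phase that comes to -18.9 kcal/mol.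

Then comes the other basis set, with a barrier in electronic energy above the separated molecules at ωB97X-D/def2-TZVP//B3LYP-D3(BJ)/def2-SVP in the gas phase that comes to 18.0 kcal/mol. Here the computed result for the whole step is a reaction energy in electronic energy between the separate, relaxed molecules of the two sides at ωB97X-D/def2-TZVP//B3LYP-D3(BJ)/def2-SVP in the gas phase that comes to -16.3 kcal/mol. And the shift? Set against B3LYP-D3(BJ)/def2-SVP, ωB97X-D/def2-TZVP//B3LYP-D3(BJ)/def2-SVP raises the barrier, counted from the separated molecules, by 6.4 kcal/mol, both in electronic energy in the gas phase.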